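Two bonds have to form and two have to break in `COC[NH2+:7][BH3-:6].C1C[C:3](=[O:5])C1>>COC[NH:7][BH2:6].C1C[CH:3]([OH:5])C1`: H7-O5 and H6-C3 form, and H7-N7 and B6-H6 break. The hydrogens come from an amine borane, in which a single bond joins N7, with a positive formal charge, to B6, with a negative formal charge. N7 bears H7, one further hydrogen and a methoxymethyl group, whose methylene carbon stands between N7 and the ether oxygen. B6 bears H6 and two further hydrogens, and no other group. The second reactant is cyclobutanone, a saturated ring of four carbon atoms with one carbonyl group. C3 is the carbonyl carbon, double-bonded to O5; it bears no hydrogen, and both of its ring neighbours are methylene groups. In the alcohol product, cyclobutanol, C3 bears the former H6 and a hydroxyl group made of O5 and the former H7, and C3-O5 drops to a single bond. In the other product, a neutral aminoborane, N7 bears one hydrogen and B6 bears two hydrogens, and neither atom carries a formal charge. Of this reaction's class 41 reactions are computed by us and summarised on a card (the numbers of one class's reactions, counted together); each is, as drawn, a transfer of two hydrogens from an amine borane to a carbonyl group; all of them pair ammonia borane with an aldehyde whose formyl group stands on a saturated carbon, or a ketone, or an amine borane with formaldehyde, an aldehyde whose formyl group stands on a saturated carbon, or a ketone; their size: 8 to 11 non-hydrogen atoms in all. Energies are electronic energies at ωB97M-V/def2-TZVP//B3LYP-D3(BJ)/def2-SVP in the gas phase; a barrier counts from the separated molecules. The card's barriers: median 3.4 kcal/mol; eight in ten from 1.3 kcal/mol to 7.8 kcal/mol. For a member left out, the estimate by the others' median lies 2.3 kcal/mol from its calculated barrier on the mean; it comes within two kcal/mol for 46% of the members. The estimate for this reaction is 3.4 kcal/mol: the median of the members beside it. Computed for this reaction itself, the barrier is 8.6 kcal/mol. That lies over the upper end of the span of the card's middle eight tenths. By 5.2 kcal/mol the estimate is too low: a miss larger than the card's mean error, 2.3 kcal/mol. At the saddle point, for H7-O5 eight of ten of the card's reactions have 1.31 Å to 1.44 Å, the card estimates 1.39 Å, and the calculation gives 1.36 Å; for H6-C3 eight of ten of the card's reactions have 1.37 Å to 1.42 Å, the card estimates 1.40 Å, and the calculation gives 1.40 Å; for H7-N7 eight of ten of the card's reactions have 1.11 Å to 1.18 Å, the card estimates 1.13 Å, and the calculation gives 1.15 Å; for B6-H6 eight of ten of the card's reactions have 1.35 Å to 1.38 Å, the card estimates 1.36 Å, and the calculation gives 1.35 Å.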